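The single change between the alkynes `c1ccc(CC[C:3]#[CH:2])cc1` and `COC(=O)CC[C:3]#[CH:2]` is the group on the methylene attached to C3: a benzyl group in one, a (methoxycarbonyl)methyl group in the other. That methylene lies between C3 and the varied group. The change touches no reacting atom: the varied group stands on a neighbour of one.

Each alkyne meets the same molecule, `[CH:6]#[N+:5][CH2-:7]`, in which N5 is bonded to both C6 and the methylene end C7. The reactions as drawn are `[CH:6]#[N+:5][CH2-:7].c1ccc(CC[C:3]#[CH:2])cc1>>c1ccc(CC[C:3]2=[CH:2][CH2:7][N:5]=[CH:6]2)cc1` for the benzyl member and `[CH:6]#[N+:5][CH2-:7].COC(=O)CC[C:3]#[CH:2]>>COC(=O)CC[C:3]1=[CH:2][CH2:7][N:5]=[CH:6]1` for the (methoxycarbonyl)methyl member. Two bonds form, C6-C3 and C7-C2. C3 and C2 share a triple bond in the alkyne and a double bond in the product, N5-C6 likewise drops from a triple to a double bond, and C3 keeps the chain throughout. The product carries a five-membered ring that holds one nitrogen.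

What does a group this remote from the forming bonds do to the barrier? Does either new bond respond to it at the transition state? The level is ωB97M-V/def2-TZVP//B3LYP-D3(BJ)/def2-SVP in the gas phase and the energies are given in electronic energy, unless something else is named; a barrier is counted from the separated molecules. In the calculation, going from the benzyl member to the (methoxycarbonyl)methyl member raises the barrier in electronic energy above the separated molecules at ωB97M-V/def2-TZVP//B3LYP-D3(BJ)/def2-SVP in the gas phase by 1.2 kcal/mol, from 8.0 kcal/mol to 9.2 kcal/mol.

Next come the two transition states. The chain stands on C3, and the bond to ask about is C6-C3. The other bond to ask about is C7-C2, at the terminal alkyne carbon. How far has each of them come in each member? The charges are IAO charges and the bond orders are of Wiberg's kind, in the IAO basis, at B3LYP-D3(BJ)/def2-SVP. At the transition state of the benzyl member, C7-C2 and C6-C3 are about equally far along, and C7-C2 and C6-C3 are about equally far along at the transition state of the (methoxycarbonyl)methyl member.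

Do the two members part in the progress of these bonds, or in the charges on the four carbons that bond? Set side by side, the two members are about the same in the share of its change in bond order that C6-C3 has made, the share of its change in bond order that C7-C2 has made, the charge on C6, the charge on C7, the charge on C3 and the charge on C2, all at the transition state.

Where on the path does this point lie? The transition state is early in both members.

At the other end of the step stand the products. The reaction energy in electronic energy between the separate, relaxed molecules of the two sides at ωB97M-V/def2-TZVP//B3LYP-D3(BJ)/def2-SVP in the gas phase for the benzyl member, -95.5 kcal/mol, and that for the (methoxycarbonyl)methyl member, -94.8 kcal/mol, are about the same.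

A last look goes back to the barriers: the barrier in electronic energy above the separated molecules at B3LYP-D3(BJ)/def2-SVP in the gas phase for the benzyl member, 5.4 kcal/mol, and that for the (methoxycarbonyl)methyl member, 6.3 kcal/mol, are about the same.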